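Which bonds change in this step, and what margin do I keep on its barrier?

Let us start with the groups at the reacting atoms in `FC(F)(F)[C:6]#[N+:2][CH-:8][C:10]1=[C:9]([CH3:3])CCC1>>FC(F)(F)/[CH:6]=[N:2]/[CH:8]=[C:10]1/CCC[C:9]1=[CH2:3]`. C6, the carbon that receives the hydrogen, carries a trifluoromethyl group and is triply bonded to N2. C3 is a methyl carbon attached to C9, an atom of a five-membered carbocycle.

As drawn, from left to right, this step is a [1,6] shift of hydrogen from a methyl group, cis to the dipole on the far carbon of the vinyl group, to the nitrile carbon of a C-vinyl nitrile ylide, giving a 2-azatriene.

In the reactant, N2 bears a formal positive charge and its neighbour C8, a carbon with one hydrogen, bears a formal negative charge. C8 is attached to C10, and C9 and C10 are the two doubly bonded atoms of the cyclopentene ring. Now the changes: H3-C6 forms and H3-C3 breaks, as H3 passes from the methyl carbon to C6. C3-C9 rises to a double bond, leaving C3 as a methylene end. C10-C8 also rises to a double bond, and C9-C10 drops to a single bond. In the product, C6 bears the former H3 and the trifluoromethyl group and is doubly bonded to N2, and no formal charges are drawn. Both of its carbon-carbon double bonds reach out of the ring, one from C9 and one from C10.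

Nothing was optimised in a solvent model: the gas-phase geometries are kept, and the energy in such a model is computed on them as they are; as its zero a barrier has the reactant at its lowest located minimum; every barrier here is an electronic energy at B3LYP-D3(BJ)/def2-SVP. From a conductor-like polarizable continuum model of acetonitrile to the SMD (solvation model based on density) continuum model of acetonitrile this step's barrier goes from 17.3 kcal/mol to 17.9 kcal/mol; that makes a shift of +0.6 kcal/mol. Across the 166 steps counted in this class, the shifts centre on a median of +0.6 kcal/mol, with eight of ten inside +0.5 kcal/mol to +0.8 kcal/mol; this step belongs to those counted and lies within that span. Turning to a further step of this class, to get the barrier in the SMD model of acetonitrile, add 0.6 kcal/mol to the one in the conductor-like model of acetonitrile, the margin being 0.2 kcal/mol, the span's greatest distance from the median; no error of a continuum model is in that margin, only the spread of the shift. For the step at hand, 17.3 kcal/mol plus 0.6 kcal/mol gives 17.9 kcal/mol, the very value computed in the SMD model of acetonitrile, to the tenth; with nothing added the gap would be 0.6 kcal/mol.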